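Seeing `C1=[CH:8][O:1][CH:4]=[N:5]N1>>c1[nH][n:5]([CH:4]=[O:1])[cH:8]1`, the forecaster thought at once of a ring contraction.

What do the structures themselves settle? The reactant ring holds six atoms, with O1 bonded to both C8 and C4 and with N5 joined to C4 by a double bond. The product ring holds four atoms, and C4 stands outside it as the carbon of a formyl group on N5. The C8-O1 bond breaks and a new C8-N5 bond forms, so C8 passes between two atoms that both flank C4. C4-O1 rises to a double bond, and C4-N5 drops to a single bond.

What route should the shift take? The forecaster pictured the lone pair on N5 reaching over to C8 while the C8-O1 bond let go. It reasoned that C8, O1, C4 and N5 would form a ring of four atoms with C8 bridging the two heteroatoms.

How high should the barrier be? The forecaster reasoned that a shift across a single atom would be costly. It thought the migrating carbon would suffer poor overlap above a small ring of atoms, and it judged that N5 would be attacking a carbon that was losing its bond to an electronegative oxygen. It expected the new ring and the carbonyl at C4 to lower the cost, mistakenly in the case of the ring, whose strain is a penalty, and it reasoned that these presumed gains would be felt only in part at the transition state. The forecaster judged the barrier by weighing those costs against those presumed gains.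

Which bond should be the longer at the transition state? The forecaster expected the forming C8-N5 bond to be somewhat longer than the breaking C8-O1 bond. It reasoned that nitrogen was the larger and softer nucleophile and that the oxygen bond would already be stretched.

Where on the path should the transition state sit? The forecaster expected both bonds to have come about equally far, and it thought the transition state would lie centrally along the path.

Now the calculation, and the height of the climb. The level is ωB97M-V/def2-TZVP//B3LYP-D3(BJ)/def2-SVP in the gas phase and the energies are given in electronic energy, unless something else is named; a barrier is counted from the minimum at the reactant end of the path. Along the way from reactant to product, the path has a single stage. Its transition state carries a single imaginary frequency of 520i cm-1. The overall balance of the step is a reaction energy of 14.6 kcal/mol in electronic energy between the minima at the two ends of the path at ωB97M-V/def2-TZVP//B3LYP-D3(BJ)/def2-SVP in the gas phase. The climb comes out as a barrier in electronic energy above the minimum at the reactant end of the path at ωB97M-V/def2-TZVP//B3LYP-D3(BJ)/def2-SVP in the gas phase that comes to 87.8 kcal/mol. The blind forecast of 40.0 kcal/mol for the barrier in electronic energy above the minimum at the reactant end of the path at ωB97M-V/def2-TZVP//B3LYP-D3(BJ)/def2-SVP in the gas phase was 47.8 kcal/mol too low.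

What do the two carbon bonds measure? The two ends of the path give the scale, with C8-O1 measuring 1.40 Å at the reactant end of the path and C8-N5 measuring 1.42 Å at the product end of the path. The optimised saddle point has C8-N5 measuring 2.26 Å at the transition state. The forecast of 2.00 Å for C8-N5 was 0.26 Å too short. The breaking bond appears in that structure as C8-O1 measuring 2.24 Å. The forecast of 1.90 Å for C8-O1 was 0.34 Å too short. The motion across the saddle point has its own balance: of the stretching of the two forming and breaking bonds in the imaginary mode, C8-N5 makes up 87%.

Bond orders and charges take up the remaining question. By bond order is meant the Wiberg bond order in the IAO basis, by charge the IAO charge, at B3LYP-D3(BJ)/def2-SVP. The reactant end of the path gives the atoms of the shift as C8 with a charge of -0.01 e at the reactant end of the path, O1 with a charge of -0.34 e and N5 with a charge of -0.22 e. The saddle point gives the same three as C8 with a charge of -0.21 e at the transition state, O1 with a charge of -0.34 e and N5 with a charge of -0.30 e.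

How far have the bonds come at that point? The forming bond shows a bond order of 0.45 for C8-N5, and the breaking bond shows a bond order of 0.21 for C8-O1. Around the central carbon stand a bond order of 1.78 for C4-O1 and a bond order of 1.16 for C4-N5. C8-N5 has made 42% of its change in bond order, and C8-O1 has made 79% of its change in bond order. By this measure the forecast that both bonds would have come about equally far does not hold: the breaking bond is ahead. The two forming and breaking bonds have made 60% of their change in bond order on average. The step has a synchronicity of 0.69 at the transition state. The blind forecast that the transition state would be central does not hold: this is a late transition state.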